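Notes to self on this step, as drawn: `FC(F)[CH2:4][OH:8].CC(C)[C:7](C)=[O:9]>>FC(F)[CH:4]=[O:8].CC(C)[C@@H:7](C)[OH:9]`. First thought from the structures alone: the forecaster reasoned that no catalyst would be there to polarize the carbonyl at C7, so H4 would have to reach C7 as a hydride-like hydrogen. The step drawn here, read from left to right, is an uncatalysed transfer of two hydrogens from an alcohol to a carbonyl group. Partner A is `[OH:8][CH2:4]C(F)F`, which bears H4, C4, H8 and O8, and partner B is `C[C:7](=[O:9])C(C)C`, which bears C7 and O9. Reading the drawing: H4-C7 and H8-O9 form, H4-C4 and O8-H8 break, C4-O8 rises to a double bond and C7-O9 drops to a single bond.

Back to the forecaster's line of thought. The forecaster thought the difluoromethyl group would pull electron density away from C4 and make H4 a poorer hydride donor. The methyl and isopropyl groups on C7 should donate electron density into the carbonyl and leave C7 a reluctant hydride acceptor. The barrier was therefore expected to be pushed up from both ends. The forecaster judged the aldehyde to be a less stable carbonyl than the ketone consumed, so the step should be clearly uphill. This uphill step should have a late transition state lying toward the product. At that saddle point H4-C4 should be considerably stretched, and H8-O9 should already be short.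

Now the calculation, energies to begin with. What follows is electronic energy at ωB97M-V/def2-TZVP on geometries from B3LYP-D3(BJ)/def2-SVP in the gas phase, with each barrier counted from the complex of the two partners, wherever nothing else is named. The step as a whole comes with a reaction energy of 14.1 kcal/mol in electronic energy between the minima at the two ends of the path at ωB97M-V/def2-TZVP//B3LYP-D3(BJ)/def2-SVP in the gas phase. How high is the climb? With the saddle point and the minima on both sides kept as optimised at B3LYP-D3(BJ)/def2-SVP, the barrier in electronic energy above the complex of the two partners in the gas phase comes to 36.6 kcal/mol at B3LYP-D3(BJ)/def2-SVP, 39.3 kcal/mol at B3LYP-D3(BJ)/6-31G(d), 33.9 kcal/mol at PBE0-D3(BJ)/def2-SVP, 34.6 kcal/mol at PBE0-D3(BJ)/def2-TZVP and 41.4 kcal/mol at ωB97M-V/def2-TZVP. The blind forecast of 39.0 kcal/mol for the barrier in electronic energy above the complex of the two partners at ωB97M-V/def2-TZVP//B3LYP-D3(BJ)/def2-SVP in the gas phase turned out 2.4 kcal/mol too low.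

What does the saddle point cost each molecule? Splitting it back into its two partners, the electronic distortion energy of partner A at B3LYP-D3(BJ)/def2-SVP in the gas phase, 61.1 kcal/mol, is larger than that of partner B, 17.4 kcal/mol. Against that stands an electronic interaction energy of -53.9 kcal/mol between the two distorted partners at the transition state at B3LYP-D3(BJ)/def2-SVP in the gas phase. On the orbital side, the gap from the HOMO of partner B to the LUMO of partner A at B3LYP-D3(BJ)/def2-SVP, 8.1 eV, is larger than the gap from the HOMO of partner A to the LUMO of partner B at B3LYP-D3(BJ)/def2-SVP, 7.5 eV.

Next, the geometry, beginning on the carbon that gives up H4: the path opens with H4-C4 measuring 1.11 Å at the reactant end of the path and reaches H4-C4 measuring 1.31 Å at the transition state. The forecast of 1.38 Å for H4-C4 turned out 0.07 Å too long, which counts as a hit. On the O9 side, the finished alcohol has H8-O9 measuring 0.97 Å at the product end of the path, and the saddle point has H8-O9 measuring 1.12 Å at the transition state. The forecast of 1.15 Å for H8-O9 turned out 0.03 Å too long, which counts as a hit. For the remaining two bonds, the saddle point has H4-C7 measuring 1.35 Å and O8-H8 measuring 1.29 Å.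

How far has each bond come? Charges are IAO charges and bond orders are Wiberg bond orders in the IAO basis, at B3LYP-D3(BJ)/def2-SVP. Around H4, the saddle point carries a bond order of 0.49 for H4-C4 at the transition state and a bond order of 0.43 for H4-C7. Around H8, it carries a bond order of 0.35 for O8-H8 and a bond order of 0.52 for H8-O9. The two carbon-oxygen bonds stand at a bond order of 1.35 for C4-O8 and a bond order of 1.25 for C7-O9. Across the two partners, partner A has given up 0.13 e of charge at the transition state, and partner B has taken up 0.13 e of charge at the transition state. At the transition state, H4-C4 and H4-C7 are about equally far along, and H8-O9 and O8-H8 are about equally far along at the transition state. The path has a single stage, and the four forming and breaking bonds have made 53% of their change in bond order on average at the transition state. The balance among the bonds shows as a synchronicity of 0.93 at the transition state. The blind forecast that the transition state would be late does not hold: the saddle point is central.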